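`CC(C)(C)[C:9]1=[CH:7][C@:8]2(Cl)[C:10](=O)[O:11][C@H:5]1[CH:3]=[CH:4]2>>O=[C:10]=[O:11].CC(C)(C)[c:9]1[cH:5][cH:3][cH:4][c:8](Cl)[cH:7]1`

`O=[N+]([O-])c1ccc([C:9]2=[CH:7][C@@:8]3(Cl)[C:10](=O)[O:11][C@@H:5]2[CH:3]=[CH:4]3)cc1>>O=[C:10]=[O:11].O=[N+]([O-])c1ccc(-[c:9]2[cH:5][cH:3][cH:4][c:8](Cl)[cH:7]2)cc1`

The two reactions shown share their class: either one, taken from left to right as drawn, is a retro-Diels-Alder loss of carbon dioxide from the bicyclic adduct of a 2-pyrone and an alkyne.

In the tert-butyl member and the 4-nitrophenyl member alike, the left-hand side is a single bicyclic molecule and the right-hand side is two molecules, one of them carbon dioxide. On the left, a six-membered carbon ring runs through C3, C4, C8, C7, C9 and C5, with its double bonds at C4-C3 and C7-C9. A two-atom bridge of C10 and O11 spans this ring from C8 to C5. C10 also carries a carbonyl oxygen, and C8 carries chlorine. Two bonds break, C8-C10 and C5-O11, and both bridgehead carbons part from the bridge. O11-C10 rises to a double bond, so C10 and its two oxygens make up the carbon dioxide. The six ring carbons make up a benzene ring on the right: C8-C4, C8-C7, C3-C5 and C5-C9 gain double-bond character, while C4-C3 and C7-C9, double on the left, are ring bonds of the benzene ring. The one changed group stands on C9: a tert-butyl group in one member, a 4-nitrophenyl group in the other. On the left, the group sits next to C5, an atom whose bond breaks, and C7 separates it from C8, the other such atom. On the right, it stands on the benzene ring, with C7 lying between C9 and the chlorine-bearing C8.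

Structures are not part of the comparison: reactants and products are those of B3LYP-D3(BJ)/def2-SVP, and so are the harmonic frequencies; the reaction energies compared come from the single level B3LYP-D3(BJ)/def2-SVP, for the gas phase; reaction energies are ranked with their signs, the more negative being the lower, and not ranked at 1.0 kcal/mol or less apart; right-hand side less left-hand side, taken between the separate, relaxed molecules of the two sides: that is either member's reaction energy; zero-point correction means adding, for each molecule, the energy that its harmonic vibrations keep at absolute zero. The reaction energies in electronic energy are -49.1 kcal/mol (the tert-butyl member) and -52.0 kcal/mol (the 4-nitrophenyl member); the 4-nitrophenyl member's reaction energy is the lower of the two, by 2.9 kcal/mol. Taken in the zero-point-corrected energy, the reaction energy is -50.7 kcal/mol in the tert-butyl member's case and -53.6 kcal/mol in the 4-nitrophenyl member's, so that the 4-nitrophenyl member lies 2.9 kcal/mol lower. The difference, the 4-nitrophenyl member's reaction energy less the tert-butyl member's, is what a formal exchange would cost or give: the 4-nitrophenyl member's reaction forwards together with the tert-butyl member's backwards. The shifts from electronic energy to the zero-point-corrected energy are -1.6 kcal/mol (the tert-butyl member) and -1.6 kcal/mol (the 4-nitrophenyl member); the difference is -2.9 kcal/mol both times: unchanged to the tenth. For this class the count runs over 329 pairs, which draw on 247 reactions: the median sizes are 1.8 kcal/mol for the shift of a reaction energy and 0.1 kcal/mol for the change of a difference; in eight pairs out of ten the change stays at 0.2 kcal/mol or less; of 250 pairs with a lower member in electronic energy, that member is still the lower in the zero-point-corrected energy in 243, the other one in none, and the call is too close in 7; the pairs counted for the class include this pair. For a pair of the class that was not counted, the difference in electronic energy is kept as the estimate in the zero-point-corrected energy, with 0.2 kcal/mol either way covering eight cases out of ten; the ranking is kept in 243 of 250 ranked pairs; single reaction energies are shifted at least twice as much, 1.8 kcal/mol against 0.1 kcal/mol in the median; whether the harmonic treatment is right in itself, these counts do not say. In this pair the difference is the same to the tenth at both settings, within the rule's 0.2 kcal/mol; the ranking is the same both times: the 4-nitrophenyl member lies lower in electronic energy and in the zero-point-corrected energy.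

How often such an estimate holds was counted on some computed cases of the class; for further cases it may hold less often.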